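Two bonds have to be made in `FC(F)[C:1]#[N+:2][S-:6].C[C:5](C)=[CH:9]CC#N>>C[C:5]1(C)[S:6][N:2]=[C:1](C(F)F)[C@H:9]1CC#N`: C1-C9 and S6-C5. No bond is drawn as breaking. Across the arrow C9-C5 drops to a single bond, while C1-N2 is drawn triple on the left and double on the right. The step drawn here, read from left to right, is a 1,3-dipolar cycloaddition of a nitrile sulfide to an alkene. In `FC(F)[C:1]#[N+:2][S-:6]`, C1 carries the difluoromethyl group and N2 stands between C1 and S6, with a formal positive charge on N2 and a formal negative charge on S6. In `C[C:5](C)=[CH:9]CC#N`, C5 carries two methyl groups, and C9 carries one hydrogen and a methylene group that bears the cyano group. C1 is to meet C9 and S6 is to meet C5, one at each end of the drawn double bond. The drawn product `C[C:5]1(C)[S:6][N:2]=[C:1](C(F)F)[C@H:9]1CC#N` holds a five-membered ring. Around that ring run C1, N2, S6, C5 and C9, and both formal charges of the left side are gone. The cyano group and the difluoromethyl group stand outside the ring.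

What lies between the two drawn ends is open: where the transition state lies, how high it stands, and how far the bond changes have come there. Two quantities now carry the account along the path. Energies are given in electronic energy at B3LYP-D3(BJ)/def2-SVP in the gas phase, unless something else is named, and a barrier is counted from the complex of the two partners, and the bond orders are of Wiberg's kind, in the IAO basis. The path runs in one stage. The atoms to watch are C1 and C9 on one side, S6 and C5 on the other. At 2% of the stretch of the path in which the bonds change the electronic energy at B3LYP-D3(BJ)/def2-SVP in the gas phase is 6.4 kcal/mol above the complex of the two partners, with C1-C9 at 2.58 Å (bond order 0.06), S6-C5 at 3.14 Å (0.05).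

Where does the transition state lie? The transition state comes at 26% of the stretch of the path in which the bonds change. How high is the barrier? The calculation gives a 10.1 kcal/mol barrier in electronic energy above the complex of the two partners at B3LYP-D3(BJ)/def2-SVP in the gas phase. Beside it stands a 13.6 kcal/mol barrier in electronic energy above the complex of the two partners at ωB97M-V/def2-TZVP//B3LYP-D3(BJ)/def2-SVP in the gas phase. How far have the bond changes come at that transition state? Judged by how far the bond changes have come, the transition state is early. The same four atoms, C1, C9, S6 and C5, are the ones to read there. At 26% of the stretch of the path in which the bonds change the electronic energy at B3LYP-D3(BJ)/def2-SVP in the gas phase is 10.1 kcal/mol above the complex of the two partners, with C1-C9 at 2.23 Å (bond order 0.27), S6-C5 at 2.96 Å (0.19). The point at 26% of that stretch is not the path's end: its energy stands 52.5 kcal/mol above the minimum at the product end of the path. The step comes with a reaction energy of -42.4 kcal/mol in electronic energy between the minima at the two ends of the path at B3LYP-D3(BJ)/def2-SVP in the gas phase. With the geometries unchanged, a better level, ωB97M-V/def2-TZVP, gives this step a reaction energy of -52.3 kcal/mol.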